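`CC[C:9](=[O:5])/[CH:8]=[C:4](/C)[O:6][C:7](=O)c1ccccn1>>CC/[C:9]([O:5][C:7](=O)c1ccccn1)=[CH:8]/[C:4](C)=[O:6]`

`CC[C:9](=[O:5])/[CH:8]=[C:4](/C)[O:6][C:7](=O)c1ccc(Cl)cc1>>CC/[C:9]([O:5][C:7](=O)c1ccc(Cl)cc1)=[CH:8]/[C:4](C)=[O:6]`

Each of the two reactions drawn here, read from left to right, is a 1,5-shift of an acyl group between the two oxygens of an enol ester of a 1,3-dicarbonyl compound.

Same in the 2-pyridyl member and the 4-chlorophenyl member: the chain. An ethyl group sits on the ketone carbon C9, which is double-bonded to O5. C9 is joined to C8, which carries one hydrogen, and C8 is double-bonded to C4. C4 carries a methyl group and the ester oxygen O6. O6 is bonded to the acyl carbon C7, which has its own carbonyl oxygen. Each starting molecule is thus a ketone and an enol ester on one three-carbon chain.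

Both members make the same bond changes. O5-C7 forms and O6-C7 breaks. Along the chain, C9-C8 rises to a double bond, C8-C4 drops to a single bond, O5-C9 drops to a single bond and C4-O6 rises to a double bond.

The one group that differs is the one on C7. In the 2-pyridyl member it is a 2-pyridyl ring, joined through the ring carbon next to the nitrogen. In the 4-chlorophenyl member it is a 4-chlorophenyl ring, with the chlorine on the ring carbon opposite the point of attachment. So the change sits directly on C7, an atom that gains one bond and loses one.

In each product the acyl group is held through O5, making C9 the enol carbon, and C4 is now a methyl ketone carbon.

The barriers are given in electronic energy, all of them at B3LYP-D3(BJ)/def2-SVP; the two barriers have the same kind of zero: the reactant at its lowest located minimum; both media use one set of geometries, optimised in the gas phase; no lower barrier is named where the two lie within 1.0 kcal/mol.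

In the gas phase one finds a barrier of 13.9 kcal/mol for the 2-pyridyl member and of 15.4 kcal/mol for the 4-chlorophenyl member: the 2-pyridyl member has the lower barrier, by 1.5 kcal/mol.

The 2-pyridyl member's barrier stands at 13.6 kcal/mol and the 4-chlorophenyl member's at 15.4 kcal/mol in a conductor-like polarizable continuum model of toluene; between the two lies a gap of 1.8 kcal/mol, the 2-pyridyl member being the lower.

The 2-pyridyl member's barrier moves by -0.3 kcal/mol from the gas phase to the conductor-like model of toluene, the 4-chlorophenyl member's by 0.0 kcal/mol; with its sign, as the 4-chlorophenyl member's barrier less the 2-pyridyl member's, the gap reads +1.5 kcal/mol and then +1.8 kcal/mol: a move of 0.3 kcal/mol.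

Among 311 counted pairs that 235 reactions of the class form, the median size of a barrier's move is 0.3 kcal/mol, that of a gap's move 0.2 kcal/mol; 0.5 kcal/mol or less is the move of eight gaps in ten; among the 175 pairs with a called gap in the gas phase the order is the same in the conductor-like model of toluene for 158, the other way round for none and too close to call for 17; this pair is among those counted.

With a further pair of the class in view, what the gap is in the gas phase serves as the estimate in the conductor-like model of toluene, and eight of ten stay within 0.5 kcal/mol of that; a single barrier moves further, though by less than twice as much: 0.3 kcal/mol in the median against 0.2 kcal/mol; these numbers are on the change of medium alone, not on how true the continuum model is.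

Here the gap moves by 0.3 kcal/mol, which is within the allowance of 0.5 kcal/mol; the order of the two holds, with the 2-pyridyl member the lower in the gas phase as in the conductor-like model of toluene.

How often such an estimate holds was counted on some computed cases of the class; for further cases it may hold less often.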